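Which groups sit on the reacting atoms? The reaction as drawn is `CC(C)(C)[CH2:8][C:2][Cl:5]>>CC(C)(C)/[CH:8]=[CH:2]/[Cl:5]`. C2 carries Cl5 and no hydrogen at all; its neighbour C8 carries the tert-butyl group and two hydrogens, one of which is H8. On the right, the former H8 stands on C2, and C8 keeps the tert-butyl group and one hydrogen. As drawn, from left to right, this step is a 1,2-shift of hydrogen in a singlet carbene. So H8-C2 forms, H8-C8 breaks, and C8-C2 rises to a double bond.

What has to be known before anything can be said of this step? How high is the barrier to the move of that hydrogen? And how much does the answer depend on the level at which the question is put? The saddle point and the minima on both sides were optimised at B3LYP-D3(BJ)/def2-SVP in gas phase; every other level here is a single point on those geometries. Here the level is B3LYP-D3(BJ)/def2-SVP in the gas phase, energies are told in electronic energy and a barrier is measured from the reactant at its lowest located minimum, save where something else is named.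

A sceptic takes the shifts one at a time. Does exchanging the basis set alone move the number? In electronic energy in the gas phase, the change from B3LYP-D3(BJ)/def2-SVP to B3LYP-D3(BJ)/6-31G(d)//B3LYP-D3(BJ)/def2-SVP raises the barrier, counted from the reactant at its lowest located minimum, by 1.2 kcal/mol. Does the second basis set move it too? In electronic energy in the gas phase, the change from B3LYP-D3(BJ)/def2-SVP to B3LYP-D3(BJ)/def2-TZVP//B3LYP-D3(BJ)/def2-SVP moves the barrier, counted from the reactant at its lowest located minimum, by 0.3 kcal/mol: the two values count as about the same. Three levels remain, and each of them changes the functional and the basis set at once. Take the first of them: in electronic energy in the gas phase, the change from B3LYP-D3(BJ)/def2-SVP to M06-2X/def2-TZVP//B3LYP-D3(BJ)/def2-SVP lowers the barrier, counted from the reactant at its lowest located minimum, by 1.7 kcal/mol. Next in line, in electronic energy in the gas phase, the change from B3LYP-D3(BJ)/def2-SVP to PBE0-D3(BJ)/def2-TZVP//B3LYP-D3(BJ)/def2-SVP lowers the barrier, counted from the reactant at its lowest located minimum, by 1.8 kcal/mol. For the third, in electronic energy in the gas phase, the change from B3LYP-D3(BJ)/def2-SVP to ωB97X-D/def2-TZVP//B3LYP-D3(BJ)/def2-SVP moves the barrier, counted from the reactant at its lowest located minimum, by 0.5 kcal/mol: the two values count as about the same.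

Each shift is a difference between two levels, and a difference gives no height. What height does the barrier have at each level? In the calculation, on the geometries optimised at B3LYP-D3(BJ)/def2-SVP, the saddle point's and those of the minima on both sides, the barrier in electronic energy above the reactant at its lowest located minimum in the gas phase comes to 10.1 kcal/mol at B3LYP-D3(BJ)/def2-SVP, 11.3 kcal/mol at B3LYP-D3(BJ)/6-31G(d), 10.4 kcal/mol at B3LYP-D3(BJ)/def2-TZVP, 8.4 kcal/mol at M06-2X/def2-TZVP, 8.3 kcal/mol at PBE0-D3(BJ)/def2-TZVP and 9.6 kcal/mol at ωB97X-D/def2-TZVP.

One question remains: what energy lies between `CC(C)(C)C[C]Cl` and `CC(C)(C)/C=C/Cl`, and does that number depend on the level as well? At the level of the geometry, the step has a reaction energy of -60.2 kcal/mol between the reactant and the product, each at its lowest located minimum, in electronic energy at B3LYP-D3(BJ)/def2-SVP in the gas phase. Exchanging the basis set gives a reaction energy of -60.1 kcal/mol between the reactant and the product, each at its lowest located minimum, in electronic energy at B3LYP-D3(BJ)/6-31G(d)//B3LYP-D3(BJ)/def2-SVP in the gas phase and a reaction energy of -59.0 kcal/mol between the reactant and the product, each at its lowest located minimum, in electronic energy at B3LYP-D3(BJ)/def2-TZVP//B3LYP-D3(BJ)/def2-SVP in the gas phase. The three remaining levels give a reaction energy of -59.8 kcal/mol between the reactant and the product, each at its lowest located minimum, in electronic energy at M06-2X/def2-TZVP//B3LYP-D3(BJ)/def2-SVP in the gas phase, a reaction energy of -59.6 kcal/mol between the reactant and the product, each at its lowest located minimum, in electronic energy at PBE0-D3(BJ)/def2-TZVP//B3LYP-D3(BJ)/def2-SVP in the gas phase and a reaction energy of -58.7 kcal/mol between the reactant and the product, each at its lowest located minimum, in electronic energy at ωB97X-D/def2-TZVP//B3LYP-D3(BJ)/def2-SVP in the gas phase.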